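The hydrogen member: `[CH:9]#[N+:5][CH2-:4].C[C:1](C(F)F)=[O:6]>>C[C@@:1]1(C(F)F)[CH:9]=[N:5][CH2:4][O:6]1`. The methyl member: `C[C:9]#[N+:5][CH2-:4].C[C:1](C(F)F)=[O:6]>>C[C:9]1=[N:5][CH2:4][O:6][C@@:1]1(C)C(F)F`.

Taken from left to right as drawn, the one reaction is a 1,3-dipolar cycloaddition of a nitrile ylide to a carbonyl group and so is the other.

Same ketone on the left-hand side of both: carbonyl carbon C1, double-bonded to oxygen O6, carrying a methyl group and a difluoromethyl group. Its partner on that side is a nitrile ylide, with the atoms C9, N5 and C4 in a row: a triple bond joins C9 to N5, N5 has the formal positive charge, and C4 is a methylene end with the formal negative charge. On the right-hand side of each member stands one neutral molecule, a five-membered ring running C1, C9, N5, C4, O6. Two new bonds close that ring: C9-C1 forms and C4-O6 forms. C1-O6 drops to a single bond. The triple bond at N5 is drawn as a double bond between C9 and N5 in the ring. No pair of atoms bonded on the left-hand side is separated on the right-hand side.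

Now the one group that differs, the group on C9: a hydrogen atom in the hydrogen member, a methyl group in the methyl member. On the left-hand side it sits on the carbon end of the triple bond. On the right-hand side it sits on the same carbon, now a ring atom bonded to C1. On both sides, then, it sits directly on an atom whose bonds change.

Right-hand side less left-hand side, taken between the separate, relaxed molecules of the two sides: that is either member's reaction energy; the four numbers rest on the structures optimised at B3LYP-D3(BJ)/def2-SVP; what is compared throughout is the electronic reaction energy in the gas phase; two reaction energies within 1.0 kcal/mol of each other are too close to call; otherwise the more negative one is named as the lower.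

The hydrogen member's reaction energy at B3LYP-D3(BJ)/def2-SVP amounts to -57.2 kcal/mol, the methyl member's to -60.3 kcal/mol: the methyl member is lower in reaction energy by 3.1 kcal/mol.

At ωB97M-V/def2-TZVP, -62.6 kcal/mol is computed as the reaction energy of the hydrogen member, -65.6 kcal/mol as that of the methyl member: a difference of 3.0 kcal/mol, and the methyl member lies lower.

The difference, the methyl member's reaction energy less the hydrogen member's, is what a formal exchange would cost or give: the methyl member's reaction forwards together with the hydrogen member's backwards.

As the level changes, the hydrogen member's reaction energy shifts by -5.4 kcal/mol, the methyl member's by -5.3 kcal/mol; the difference between the two changes by 0.1 kcal/mol, from -3.1 kcal/mol to -3.0 kcal/mol.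

Within the class (35 counted pairs from 33 reactions), a pair's difference changes by a median of 0.2 kcal/mol, against 6.1 kcal/mol for a reaction energy alone, both as sizes; in eight pairs out of ten the change is 0.4 kcal/mol or less; of 25 pairs with a lower member at B3LYP-D3(BJ)/def2-SVP, that member is still the lower at ωB97M-V/def2-TZVP in 23, the other one in none, and the call is too close in 2; this pair was itself counted.

On a further pair from this class, estimate the difference at ωB97M-V/def2-TZVP by the one at B3LYP-D3(BJ)/def2-SVP; eight times out of ten the two lie within 0.4 kcal/mol; in 23 of the 25 ranked pairs the lower member stays the same; single reaction energies are shifted at least twice as much, 6.1 kcal/mol against 0.2 kcal/mol in the median; agreement between the two settings is counted; the accuracy of either level is a separate matter.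

Held against that rule, this pair's difference changes by 0.1 kcal/mol, within the rule's 0.4 kcal/mol; and the methyl member keeps the lower reaction energy from B3LYP-D3(BJ)/def2-SVP to ωB97M-V/def2-TZVP.

How often such an estimate holds was counted on some computed cases of the class; for further cases it may hold less often.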